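I begin with the drawing: `c1c(nc(nc1N1CCN(CCCCn2c(=O)cc(OC[CH:8]=[CH2:4])[c:1]c2)CC1)C(C)(C)C)C(F)(F)F>>c1(cc2[c:1]([C@@H:8]([CH2:4])CO2)cn1CCCCN1CCN(CC1)c1nc(C(C)(C)C)nc(c1)C(F)(F)F)=O`. C1 is a ring carbon, carries no hydrogen and holds the unpaired electron. The ring also contains a nitrogen and a carbonyl group. Next to C1 stands the ring carbon that bears the oxygen. That oxygen bears a methylene group, and this methylene group bears C8. C8 carries one hydrogen and is double-bonded to C4, the methylene end of the allyl group. The chain on the ring nitrogen carries the rest of the molecule. I set it aside: none of its atoms is labelled.

Now I list the changes. C8-C1 forms. C4-C8 becomes single. The drawing shows no bond breaking. C1 attacks C8, the inner carbon of the double bond, and C4 stays outside the new ring. In the product, the unpaired electron sits on C4. The drawing shows a five-membered ring closure by an aryl radical on an allyl group.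

How far apart are C8 and C1 in the transition structure? The transition state has a C8-C1 distance of 2.37 Å in the transition state. The product has C8-C1 at 1.51 Å at the end of the path. And the double bond? I set three pictures side by side: C4-C8 at 1.32 Å at the path's start, C4-C8 at 1.34 Å in the transition state and C4-C8 at 1.48 Å in the path's last minimum.

Now I turn to energies, and I fix the convention: barriers start from the starting minimum, as gas-phase electronic energy. The origin of energies and geometries is a neural network potential named OrbMol v2. How high is the climb? The calculation puts it at a 1.9 kcal/mol barrier. And where does the step finish? I arrive at a reaction energy that comes to -37.7 kcal/mol from one end of the path to the other. One initial conformer stands behind the barrier. The potential imitates ωB97M-V/def2-TZVPD.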